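The bonds to be made and broken stand in the labels of `C/[N+:6]([CH2-:5])=[CH:8]\C#N.C[CH:1]=[CH2:7]>>C[N:6]1[CH2:5][CH2:7][C@H:1](C)[C@H:8]1C#N`.

The step drawn here, read from left to right, is a 1,3-dipolar cycloaddition of an azomethine ylide to an alkene.

Which bonds are they? C8-C1 forms, and C5-C7 forms. C1-C7, the double bond of the alkene, drops to a single bond, and so does N6-C8, the double bond of the ylide. No bond breaks as drawn, and no hydrogen passes from one atom to another.

What is the ylide, `[CH2-:5]/[N+:6](C)=[CH:8]/C#N`, as drawn? Its backbone is the chain C5, N6, C8. C5 is a methylene end with a formal negative charge. N6 has a formal positive charge and carries a methyl group; a single bond joins it to C5 and a double bond joins it to C8. C8 carries one hydrogen and the cyano group.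

What is the alkene, `[CH2:7]=[CH:1]C`? It is propene. C7 is its methylene end, with two hydrogens, and C1 carries one hydrogen and the methyl group.

Which end goes to which? The labels pair them: C5, the methylene end of the ylide, goes to C7, the methylene end of the alkene. C8, with its cyano group, goes to C1, with its methyl group.

What shape has the saddle point? The transition state of this step is the exo one.

What is new in the product, `C[C@H:1]1[CH2:7][CH2:5][N:6](C)[C@@H:8]1C#N`? A saturated five-membered ring, a pyrrolidine, with N6 as its one nitrogen. N6 has lost its formal charge and still bears its methyl group. C1 and C8 are now stereocentres, with the configurations as drawn, and each bears one hydrogen and its old substituent.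

The geometries come from B3LYP-D3(BJ)/def2-SVP; the barriers, electronic energies in the gas phase, count from the complex of the two partners. Counted from the separated molecules this step's barrier at B3LYP-D3(BJ)/def2-SVP is negative, -0.5 kcal/mol: the two first bind to a complex 5.8 kcal/mol below them, and the saddle point still lies below where they started; so the barriers here count from that complex. Keep basis-set superposition in mind: with a double-zeta basis, partners that sit close use each other's basis functions, so the complex and the saddle point both come out a few kcal/mol too low relative to the separated molecules.

+1.8 kcal/mol: by so much this step's barrier moves from B3LYP-D3(BJ)/def2-SVP, 5.3 kcal/mol, to ωB97M-V/def2-TZVP, 7.1 kcal/mol. For that change the class's median is +1.5 kcal/mol over 308 steps computed alike; eight of ten lie between +0.4 kcal/mol and +2.5 kcal/mol; this step lies inside that span. A next step of this class computed alike: its barrier at B3LYP-D3(BJ)/def2-SVP plus the class's median, give or take 1.1 kcal/mol, is what to expect at ωB97M-V/def2-TZVP: it held in eight of ten or more of these steps. This step's own sum, 6.8 kcal/mol, misses its barrier at ωB97M-V/def2-TZVP by 0.3 kcal/mol: within the allowance; without the median added the miss is 1.8 kcal/mol; this step is itself among the 308 steps counted.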